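What changes in the step `c1cc(ccc1NC(N(C[CH:1]=[CH2:8])c1c(sc([c:3]1)C(C)(C)C)C(=O)OC)=O)C(F)(F)F>>C(C)(c1sc(c2N(C(Nc3ccc(cc3)C(F)(F)F)=O)C[C@H:1]([c:3]21)[CH2:8])C(=O)OC)(C)C`, and how high is its barrier?

One bond has to form, C1-C3, and C8-C1 turns into a single bond; the drawing shows no bond that breaks. C3 is a ring carbon of the thiophene, drawn with an unpaired electron and without hydrogen. One neighbour of C3 bears the tert-butyl group; the other bears a nitrogen. That nitrogen carries the allyl group, whose inner carbon is C1 and whose terminal carbon is C8. It also carries a carbonyl group, linked through a second nitrogen to a benzene ring with a trifluoromethyl group. The ester group stands on the thiophene carbon next to the nitrogen-bearing one. In the product, C8 is a methylene end with the unpaired electron, attached to C1.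

In kind, the step is a closure of a five-membered ring by an aryl radical at an allyl group.

The allyl group has C8-C1 measuring 1.33 Å in the path's first minimum. How long are the two bonds at the saddle point? The computed structure shows C1-C3 measuring 2.26 Å in the transition state, with C8-C1 at 1.35 Å in the transition state. And in the product? This structure has C1-C3 measuring 1.53 Å at the path's product end, beside C8-C1 of length 1.48 Å at the path's end.

How large is the barrier, and what is the energy of the whole step? For these energies, the measure is gas-phase electronic energy, from the reactant-side minimum. The neural network potential OrbMol v2 supplied geometries and energies. The calculation puts the step at a 2.7 kcal/mol barrier. The balance of the step is a -30.7 kcal/mol reaction energy, between the minima at either end. The barrier comes from a single initial conformer. The potential approximates ωB97M-V/def2-TZVPD.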